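A: Here is what the forecaster saw: `C[Si:5](C)(C)[C:8](C1CCC1)=[O:1]>>C[Si:5](C)(C)[O:1][C:8]C1CCC1`. The forecaster thought that the silyl group would never leave the molecule. The forecaster pictured Si5 bridging C8 and O1 at once.

B: Walk me through the drawing before we go further. What stands on each side?

A: On the left, Si5 carries three methyl groups and is bonded to C8, the carbonyl carbon, and C8 also bears the cyclobutyl ring. On the right, Si5 sits on O1, and C8 is left with O1 and the ring alone. Si5-C8 breaks and Si5-O1 forms. C8-O1 drops to a single bond. The step drawn here, read from left to right, is a 1,2-shift of silicon from carbon to oxygen in an acylsilane.

B: What would that change cost?

A: The forecaster reasoned that a closed-shell ketone was turning into a carbene, so the product should lie higher in energy than the reactant. The forecaster expected the strong new silicon-oxygen bond and the ease of bridging at silicon to keep the cost in check. It reasoned that the energy of the carbene would still set a lower limit on the barrier.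

B: And what was the look of the transition state meant to be?

A: The forecaster argued that a step going uphill in energy should have a transition state resembling the product. The forecaster concluded that the transition state would be late. It expected Si5-C8 to be stretched well past its normal length. It expected Si5-O1 to be substantially formed and still longer than a normal single bond.

B: Then let us turn to the calculation. Is there a proper saddle point to look at?

A: The optimised structure has a single imaginary frequency of 186i cm-1. Of the stretching of the two forming and breaking bonds in the imaginary mode, Si5-O1 makes up 42%. Of the stretching of the two forming and breaking bonds in the imaginary mode, Si5-C8 makes up 58%.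

B: Take the bond that breaks.

A: The path carries Si5-C8 at 1.94 Å at the reactant end of the path and Si5-C8 at 2.06 Å at the transition state. The forecast of 2.25 Å for Si5-C8 came out 0.19 Å too long.

B: And the bond that forms?

A: The calculation sets Si5-O1 at 1.87 Å beside Si5-O1 at 1.75 Å at the product end of the path. The blind forecast of 2.00 Å for Si5-O1 at the transition state came out 0.13 Å too long, which counts as a hit.

B: Now the bond orders and the charges. What do those words stand for here?

A: By bond order is meant the Wiberg bond order in the IAO basis, by charge the IAO charge, at B3LYP-D3(BJ)/def2-SVP.

B: How far have the bonds come, then?

A: The optimised structure holds a bond order of 0.42 for Si5-O1 at the transition state, a bond order of 0.47 for Si5-C8 and a bond order of 1.59 for C8-O1. Si5-O1 stands at 60% of its change in bond order, and Si5-C8 stands at 46% of its change in bond order. On average the two forming and breaking bonds stand at 53% of their change in bond order. The blind forecast that the transition state would be late does not hold: this is a central transition state.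

B: Does anything interrupt the path between the two ends?

A: Along the path the bonds change in one stage.

B: What happens to the charges on the three reacting atoms?

A: For silicon, the calculation sets 1.04 e on Si5 at the reactant end of the path beside 1.23 e on Si5 at the transition state. For the carbon, the pair is 0.13 e on C8 at the reactant end of the path and 0.04 e on C8 at the transition state. For the oxygen, it is -0.40 e on O1 at the reactant end of the path and -0.46 e on O1 at the transition state.

B: That leaves the energy. On what footing do we count it?

A: Unless something else is named, an energy here is an electronic energy at PBE0-D3(BJ)/def2-TZVP on geometries from B3LYP-D3(BJ)/def2-SVP in the gas phase, and a barrier is counted from the reactant at its lowest located minimum. Between the two ends of the step stands a reaction energy in electronic energy between the separate, relaxed molecules of the two sides at PBE0-D3(BJ)/def2-TZVP//B3LYP-D3(BJ)/def2-SVP in the gas phase that comes to 29.0 kcal/mol.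

B: And how high is the climb to the transition state?

A: The step has a barrier in electronic energy above the reactant at its lowest located minimum at PBE0-D3(BJ)/def2-TZVP//B3LYP-D3(BJ)/def2-SVP in the gas phase that comes to 32.8 kcal/mol. The blind forecast of 33.0 kcal/mol for the barrier in electronic energy above the reactant at its lowest located minimum at PBE0-D3(BJ)/def2-TZVP//B3LYP-D3(BJ)/def2-SVP in the gas phase came out 0.2 kcal/mol too high, which counts as a hit.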